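`COc1ccc([CH:5]=[N+:1]=[N-:3])cc1.FC(F)(F)C[C:7]#[CH:6]`

C5 of the diazo compound carries one hydrogen and one other group, and the two reactions differ in that group alone: a 4-methoxyphenyl group in `COc1ccc(C=[N+]=[N-])cc1` and a tert-butoxycarbonyl group in `CC(C)(C)OC(=O)C=[N+]=[N-]`. The partner in both is `[CH:6]#[C:7]CC(F)(F)F`, with its trifluoroethyl group on the internal carbon C7 and a hydrogen on the terminal carbon C6. For the 4-methoxyphenyl member the reaction is drawn as `COc1ccc([CH:5]=[N+:1]=[N-:3])cc1.FC(F)(F)C[C:7]#[CH:6]>>COc1ccc([C@@H:5]2[N:1]=[N:3][CH:6]=[C:7]2CC(F)(F)F)cc1`. Two bonds form, C5-C7 and N3-C6, and a ring of five atoms closes. C5-N1 drops to a single bond, and C7-C6 is drawn as a double bond in the product. The varied group therefore sits directly on an atom that gains a bond.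

The forecaster reasoned that the trifluoroethyl group would pull electron density out of the alkyne. It reasoned that the height of the filled orbital of the diazo partner would govern the pairing. The 4-methoxyphenyl group should push electron density into the diazo system and raise that orbital. The tert-butoxycarbonyl group should draw the negative charge of C5 into its carbonyl and lower that orbital. The forecaster judged that an electron-poor dipole meeting an electron-poor alkyne would face a raised barrier. The forecaster expected the 4-methoxyphenyl member to have the lower barrier, and it guessed a value for the gap.

For the energies that come next, unless something else is named, barriers are counted from the separated molecules and given in electronic energy, in the gas phase, at ωB97M-V/def2-TZVP//B3LYP-D3(BJ)/def2-SVP. The blind forecast that the 4-methoxyphenyl member would have the lower barrier holds: the barrier in electronic energy above the separated molecules at ωB97M-V/def2-TZVP//B3LYP-D3(BJ)/def2-SVP in the gas phase for the tert-butoxycarbonyl member, 17.6 kcal/mol, is higher than that for the 4-methoxyphenyl member, 13.9 kcal/mol. On the size of the gap, the blind forecast of 5.0 kcal/mol for the gap by which the 4-methoxyphenyl member would lie below the other, both barriers taken in electronic energy above the separated molecules at ωB97M-V/def2-TZVP//B3LYP-D3(BJ)/def2-SVP in the gas phase, came out 1.3 kcal/mol too large, which counts as a hit. Put from one member to the other, the barrier in electronic energy above the separated molecules at ωB97M-V/def2-TZVP//B3LYP-D3(BJ)/def2-SVP in the gas phase of the 4-methoxyphenyl member lies 3.7 kcal/mol below that of the tert-butoxycarbonyl member. Beside this stands a second pair of barriers: the barrier in electronic energy above the separated molecules at B3LYP-D3(BJ)/def2-SVP in the gas phase for the tert-butoxycarbonyl member, 12.4 kcal/mol, is higher than that for the 4-methoxyphenyl member, 9.3 kcal/mol.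

What do the two transition states look like? For the quantities that answer this, the bond orders are of Wiberg's kind, in the IAO basis and the charges are IAO charges, at B3LYP-D3(BJ)/def2-SVP. C5-C7 stands on the atom that carries the varied group, and N3-C6 lies at the other end of the diazo unit, two atoms along. Taking the two new bonds in each member, C5-C7 and N3-C6 are about equally far along at the transition state of the 4-methoxyphenyl member, and C5-C7 and N3-C6 are about equally far along at the transition state of the tert-butoxycarbonyl member. As for the place on the path, the transition state is early in both members. Across the pair, the two members are about the same in the share of its change in bond order that C5-C7 has made, the share of its change in bond order that N3-C6 has made, the charge on C7 and the charge on C6, all at the transition state. At the end of the step stand the products `COc1ccc([C@@H]2N=NC=C2CC(F)(F)F)cc1` and `CC(C)(C)OC(=O)[C@H]1N=NC=C1CC(F)(F)F`, and the reaction energy in electronic energy between the separate, relaxed molecules of the two sides at ωB97M-V/def2-TZVP//B3LYP-D3(BJ)/def2-SVP in the gas phase for the 4-methoxyphenyl member, -55.6 kcal/mol, is lower than that for the tert-butoxycarbonyl member, -50.7 kcal/mol.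

The two ends of the diazo unit remain to be looked at. The carbon that bears the varied group comes up here: the charge on C5 at the transition state of the 4-methoxyphenyl member, -0.13 e, is more positive than that at the transition state of the tert-butoxycarbonyl member, -0.18 e. At the terminal nitrogen, the charge on N3 at the transition state of the tert-butoxycarbonyl member, -0.05 e, is more positive than that at the transition state of the 4-methoxyphenyl member, -0.09 e. Which charge goes with the barrier in this pair?

In this pair the lower barrier in electronic energy above the separated molecules at ωB97M-V/def2-TZVP//B3LYP-D3(BJ)/def2-SVP in the gas phase goes with the more negative charge on N3 at the transition state.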